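Which bonds change in `C[Si](C)(C)C[CH2:1][CH2:3][Se@:5](C)=[O:2]>>C[Se:5][OH:2].C[Si](C)(C)C[CH:1]=[CH2:3]`, and what barrier does this step face?

H1-O2 has to form, and H1-C1 and C3-Se5 have to break. As drawn, from left to right, this step is a selenoxide syn elimination. The reactant, `C[Se@:5](=[O:2])[CH2:3][CH2:1]C[Si](C)(C)C`, has a chain of two carbons, C3 and C1, with selenium on C3 and silicon one carbon beyond C1. Se5 is a stereocentre: it bears a methyl group, C3 and O2, and O2 is drawn doubly bonded to it. C3 is a methylene carbon joined to Se5 and C1. C1 is a methylene carbon too, and it carries H1, one further hydrogen and a trimethylsilylmethyl group. H1 passes from C1 to O2, the oxygen on Se5. O2-Se5 drops to a single bond; C1-C3 rises to a double bond, and these two carbons become the alkene end of allyltrimethylsilane, `[CH2:3]=[CH:1]C[Si](C)(C)C`. Se5 leaves with its methyl group and with O2, which bears the former H1 as a hydroxyl group in the other product, `C[Se]O`.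

All barriers rest on electronic energies from B3LYP-D3(BJ)/def2-SVP; no structure was relaxed in a solvent model: each such model acts on the gas-phase geometries as they are; every barrier is taken from the reactant at its lowest located minimum. This step's barrier stands at 18.7 kcal/mol in the gas phase and at 21.1 kcal/mol in a conductor-like polarizable continuum model of acetonitrile: the change of medium shifts the barrier by +2.4 kcal/mol. Among the steps counted for the class, 134 in all, this change of medium moves the barrier by +2.1 kcal/mol in the median; +0.8 kcal/mol to +3.0 kcal/mol covers eight of ten steps; this step, itself counted, lies within that span. With a further step of the class in view, to get the barrier in the conductor-like model of acetonitrile, add 2.1 kcal/mol to the one in the gas phase, the margin being 1.3 kcal/mol, the span's greatest distance from the median; that margin is on the change of medium alone; the margin of this class is larger than half of its median shift (1.3 kcal/mol against 2.1 kcal/mol): in eight of ten counted steps the barrier shifts the same way, by +0.8 kcal/mol at one end and +3.0 kcal/mol at the other. This step's barrier by the rule is 18.7 kcal/mol plus 2.1 kcal/mol, which is 20.8 kcal/mol; computed in the conductor-like model of acetonitrile, the barrier is 21.1 kcal/mol; the gap, 0.3 kcal/mol, lies inside the margin; without the 2.1 kcal/mol of the rule the gap is 2.4 kcal/mol. This step's gas-phase barrier is better taken from ωB97M-V/def2-TZVP, which on the same geometries gives 27.5 kcal/mol.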